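`Cn1cc(Cl)[n:1][c:7]1[N:9]=[N+:4]=[N-:8]>>Cn1cc(Cl)[n:1]2[c:7]1[n:9][n:4][n:8]2`

`Cn1cc(OC(F)(F)F)[n:1][c:7]1[N:9]=[N+:4]=[N-:8]>>Cn1cc(OC(F)(F)F)[n:1]2[c:7]1[n:9][n:4][n:8]2`

Each of the two reactions drawn here, read from left to right, is an azide-tetrazole ring closure.

Both the chloro member and the trifluoromethoxy member share one skeleton: a five-membered imidazole ring with a methyl group on one ring nitrogen and an azide group on the ring carbon flanked by the two ring nitrogens. That carbon is C7, and the ring nitrogen without a methyl group is N1. The azide chain runs from C7 through N9 and N4 to its terminal atom, N8. In both reactions one new bond forms, N1-N8, and it closes a ring through N1, C7, N9, N4 and N8. As drawn, no bond breaks outright. C7-N9 gains double-bond character, and the formal charges drawn on the azide chain are absent from the product. The one changed group stands on the ring carbon bonded to N1: a chlorine atom in the chloro member, and a trifluoromethoxy group, attached through its oxygen, in the trifluoromethoxy member. It therefore sits on the atom next to N1, an atom that gains a bond, and none of its own atoms belongs to the new ring. Each product is a tetrazole ring fused to the imidazole ring, two five-membered rings sharing an edge.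

The energies at both levels rest on the geometries optimised at B3LYP-D3(BJ)/def2-SVP; at 1.0 kcal/mol or less a gap counts as too close to call; electronic energy and the gas phase hold for every barrier here; the two barriers have one kind of zero: the reactant at its lowest located minimum.

At B3LYP/def2-SVP one finds a barrier of 28.3 kcal/mol for the chloro member and of 29.6 kcal/mol for the trifluoromethoxy member; the gap is 1.3 kcal/mol, and the lower barrier is the chloro member's.

For the chloro member the barrier at B3LYP-D3(BJ)/def2-SVP is 27.7 kcal/mol, for the trifluoromethoxy member it is 28.9 kcal/mol, a gap of 1.2 kcal/mol with the chloro member as the lower.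

The barriers move by -0.6 kcal/mol for the chloro member and by -0.7 kcal/mol for the trifluoromethoxy member between B3LYP/def2-SVP and B3LYP-D3(BJ)/def2-SVP: the gap (the trifluoromethoxy member's barrier less the chloro member's) goes from +1.3 kcal/mol to +1.2 kcal/mol and so moves by 0.1 kcal/mol.

Across 424 counted pairs of 368 reactions in this class, a barrier's move has a median size of 0.6 kcal/mol, a gap's move one of 0.1 kcal/mol, and eight of ten gaps move by no more than 0.1 kcal/mol; of the 86 pairs whose gap is called at B3LYP/def2-SVP, the order is kept at B3LYP-D3(BJ)/def2-SVP by 79, turned round by none and too close to call for 7; this pair is among those counted.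

Should a further pair of this class come up, the gap at B3LYP-D3(BJ)/def2-SVP is usually found within 0.1 kcal/mol of the gap at B3LYP/def2-SVP; the barriers themselves move at least twice as far: 0.6 kcal/mol in the median against 0.1 kcal/mol; the 0.1 kcal/mol comes from the spread of the gaps' moves and holds nothing of the error of either level.

Worked on this pair: a move of 0.1 kcal/mol, within the 0.1 kcal/mol that eight of ten keep; and the order stands: the lower barrier is the chloro member's at B3LYP/def2-SVP and at B3LYP-D3(BJ)/def2-SVP.

How often such an estimate holds was counted on some computed cases of the class; for further cases it may hold less often.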